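In `C[CH:9](C)[CH:3](N)[C:4](C)(C)[OH:2]>>C[CH:9](C)[C:4](C)(C)[CH:3](N)[OH:2]`, C3 carries the amino group, one hydrogen and the isopropyl group, which is attached through its central carbon C9. The neighbouring C4 carries two methyl groups and the hydroxyl group with its oxygen O2. Comparing the two sides, C3-C9 and C4-O2 break while C4-C9 and C3-O2 form, so the isopropyl group and the hydroxyl group trade places across the two neighbouring carbons. All four changes belong to one elementary step, and the reacting atoms C3, C4, C9 and O2 form a ring of four atoms at the transition state. Throughout, bond orders are Wiberg bond orders in the IAO basis and charges are IAO charges.

The forecaster reasoned that two sigma bonds weakened at once should make this exchange costly. It thought that tertiary cationic character at C4 and the lone pair of the amino group at C3 should bring the barrier below that of a purely hydrocarbon double shift. The forecaster judged that the neutral and unassisted character of the step should keep it costly. The forecaster argued that a carbon-carbon bond to a bridging alkyl group should lose its bond order quickly. It reasoned that the incoming oxygen should still be held largely by C4 at the saddle point. The forecaster pictured C3-C9 as past its midpoint in bond order and C3-O2 as only weakly formed. It concluded that C3-C9 should be further along than C3-O2.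

The path opens with C3-C9 measuring 1.55 Å at the reactant end of the path and C4-O2 measuring 1.44 Å. The optimised saddle point has C4-C9 at 2.32 Å and C3-O2 at 2.24 Å and C3-C9 at 2.31 Å and C4-O2 at 2.11 Å at the transition state. The forecast of 2.20 Å for C3-C9 was 0.11 Å too short, which counts as a hit. For the incoming oxygen, the forecast of 2.02 Å for C3-O2 was 0.22 Å too short. Beyond the saddle point, the path ends with C4-C9 measuring 1.57 Å at the product end of the path and C3-O2 measuring 1.43 Å.

How far has each bond come at the saddle point? C3-C9 stands at 75% of its change in bond order at the transition state, and C3-O2 stands at 14% of its change in bond order. The blind forecast that C3-C9 would be further along than C3-O2 at the transition state holds: at the transition state, C3-C9 is further along than C3-O2. Of the other pair, C4-O2 stands at 76% of its change in bond order at the transition state, and C4-C9 stands at 32% of its change in bond order. C4-O2 is thus further broken than the forecaster expected in guessing that the oxygen would still be held largely by C4. Read along the reaction coordinate, along the path C4-O2 changes before C4-C9, and along the path C3-O2 lags behind C3-C9. On average the four forming and breaking bonds stand at 49% of their change in bond order at the transition state, and the transition state is central. The path has a single stage, and its saddle point has a single imaginary frequency of 726i cm-1.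

How high is the climb to this saddle point? Barriers are counted from the minimum at the reactant end of the path; unless something else is named they are given in electronic energy, in the gas phase, at B3LYP-D3(BJ)/def2-SVP. The calculation gives a 92.8 kcal/mol barrier in electronic energy above the minimum at the reactant end of the path at B3LYP-D3(BJ)/def2-SVP in the gas phase. The blind forecast of 52.0 kcal/mol for the barrier in electronic energy above the minimum at the reactant end of the path at B3LYP-D3(BJ)/def2-SVP in the gas phase was 40.8 kcal/mol too low. The step ends with a reaction energy in electronic energy between the minima at the two ends of the path at B3LYP-D3(BJ)/def2-SVP in the gas phase that comes to -4.0 kcal/mol.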